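What happens to the barrier of this step when I change the level of theory?

Let us begin with the drawing: `O=[N+]([O-])c1cccc(-[c:3]2[n:8][n:7][cH:1][n:9][n:11]2)c1.[CH:6]#[CH:4]>>O=[N+]([O-])c1cccc([C@@:3]23[N:8]=[N:7][C@@H:1]([N:9]=[N:11]2)[CH:4]=[CH:6]3)c1`. C3 carries a phenyl ring with a nitro group in the meta position, and C1 carries a hydrogen. In the ring, N8 and N11 sit beside C3, while N7 and N9 sit beside C1. That six-membered ring holds four nitrogens and two carbons. In the small molecule, C6 and C4 each carry one hydrogen and share a triple bond.

The step drawn here, read from left to right, is a Diels-Alder reaction of an azine with an alkyne.

Two bonds form, C3-C6 and C1-C4, and the two carbons of the small molecule span the ring from C3 to C1, the atoms that stand opposite each other. The drawing of the product shows what else changes. C3-N8 and C3-N11 drop to a single bond, as do N7-C1 and N9-C1. N8-N7 and N11-N9 rise to a double bond. C6-C4 is drawn as a double bond in the product.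

The saddle point and the minima on both sides were optimised at B3LYP-D3(BJ)/def2-SVP in the gas phase. The energies at B3LYP-D3(BJ)/def2-TZVP and at M06-2X/6-31G(d) are single points on those geometries. How far does the barrier differ from level to level? And how high is it at each one?

Unless something else is named, barriers are counted from the separated molecules and given in electronic energy, in the gas phase, at B3LYP-D3(BJ)/def2-SVP. The first single point changes only the basis set. Going from B3LYP-D3(BJ)/def2-SVP to B3LYP-D3(BJ)/def2-TZVP//B3LYP-D3(BJ)/def2-SVP, in electronic energy in the gas phase, raises the barrier, counted from the separated molecules, by 2.1 kcal/mol. The second single point changes the functional and the basis set at once. Going from B3LYP-D3(BJ)/def2-SVP to M06-2X/6-31G(d)//B3LYP-D3(BJ)/def2-SVP, in electronic energy in the gas phase, moves the barrier, counted from the separated molecules, by 0.1 kcal/mol: the two values count as about the same.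

Now the barriers themselves. The saddle point as optimised has a barrier that comes to 13.9 kcal/mol above the separated molecules, in electronic energy at B3LYP-D3(BJ)/def2-SVP in the gas phase. On the first single point it has a barrier that comes to 16.0 kcal/mol above the separated molecules, in electronic energy at B3LYP-D3(BJ)/def2-TZVP//B3LYP-D3(BJ)/def2-SVP in the gas phase. On the second single point it has a barrier that comes to 14.0 kcal/mol above the separated molecules, in electronic energy at M06-2X/6-31G(d)//B3LYP-D3(BJ)/def2-SVP in the gas phase.

And the reaction energy at each level? For the whole step the calculation finds a -38.0 kcal/mol reaction energy between the separate, relaxed molecules of the two sides, in electronic energy at B3LYP-D3(BJ)/def2-SVP in the gas phase. The first single point brings a -34.5 kcal/mol reaction energy between the separate, relaxed molecules of the two sides, in electronic energy at B3LYP-D3(BJ)/def2-TZVP//B3LYP-D3(BJ)/def2-SVP in the gas phase. The second single point brings a -41.8 kcal/mol reaction energy between the separate, relaxed molecules of the two sides, in electronic energy at M06-2X/6-31G(d)//B3LYP-D3(BJ)/def2-SVP in the gas phase.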